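Question: which bonds change in the step `COC(OC)[C@@H:8]1[CH:2]=[CH:3][CH:4]=[CH:5]1>>COC(OC)[C:8]1=[CH:2][CH:3]=[CH:4][CH2:5]1`, and how high is its barrier?

The reactant carries a dimethoxymethyl group on C8, the one saturated ring carbon, and C8 also bears the named hydrogen H8. The dimethoxymethyl group is a carbon with two methoxy groups and one hydrogen, attached to the ring by a single bond. Its two oxygens therefore stand one carbon away from C8, and no ring atom bears an oxygen directly. The ring has five carbon atoms and no other ring atom. C8 has two ring neighbours, C2 and C5. C2 is double-bonded to C3, and C5 is double-bonded to C4, while C3 and C4 are joined by a single bond, so the reactant's diene has its ends at C2 and C5, both next to C8.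

The product as drawn keeps the dimethoxymethyl group on C8, but C8 bears no hydrogen there, and C5 bears two. So H8 has passed from C8 to its ring neighbour C5: H8-C8 breaks and H8-C5 forms. The carbon skeleton stays intact, and no carbon-carbon bond forms or breaks.

Valence then fixes the rest of the ring. C8 has lost its hydrogen, so C8-C2 rises to a double bond. C5 has gained one, so C4-C5 drops to a single bond. Between these two, C2-C3 drops to a single bond and C3-C4 rises to a double bond. The product is again a ring diene, now with its ends at C8 and C4, and C5 is its saturated ring carbon. The step as drawn has one bond forming, one breaking and four ring bonds changing order.

What remains is the height of the barrier to this hydrogen shift.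

No structure was relaxed in a solvent: each number there rests on single points at the gas-phase geometries and is set against the gas phase; energies are electronic, at B3LYP-D3(BJ)/def2-SVP, the barrier counted from the minimum at the reactant end of the path; 0.5 kcal/mol or less counts as about the same. In the calculation, the shift of H8 from C8 to C5 has a barrier of 24.5 kcal/mol in the gas phase. In acetonitrile the conductor-like model lowers the barrier by 0.1 kcal/mol and SMD lowers it by 0.5 kcal/mol: both count as about the same as in the gas phase. In toluene the conductor-like model lowers the barrier by 0.1 kcal/mol and SMD lowers it by 0.3 kcal/mol: both count as about the same as in the gas phase. In the conductor-like model the barrier comes out about the same in acetonitrile and in toluene: 0.0 kcal/mol apart. Charges are IAO charges. The named atoms are the ring carbons C8, C2, C3, C4 and C5 and the migrating hydrogen H8: at them H8-C8 breaks, H8-C5 forms, C8-C2 and C3-C4 rise to double bonds, and C2-C3 and C4-C5 drop to single bonds. At the transition state the named atoms bear 0.22 e more charge, signs aside, than at the reactant end of the path. In every 100 steps computed alike whose named atoms bear over 0.10 e more charge, signs aside, at the transition state, acetonitrile in the conductor-like model lowers the barrier in 64, raises it in 16 and leaves it about the same in 20: this step belongs to the 20 with about the same barrier; in SMD acetonitrile leaves this step's barrier about the same.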